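`[RhH2+:3]<-1<-2(<-[P:7](c3ccccc3)(c3ccccc3)CC[P:1]2(c2ccccc2)c2ccccc2)(<-[OH:6]C)<-[CH2:4]=[CH:2]1[C@@H]1[O:8]C(c2ccc(cc2)Br)=N[C@H]1S`

The organic partner is a five-membered ring that holds O8 and a nitrogen, with a para-bromophenyl group on the carbon between them, a thiol on the carbon next to the nitrogen, and a vinyl arm on the carbon next to O8; that arm, C2-C4, sits side-on on Rh3. Here is the step, drawn from start to end: `[RhH2+:3]<-1<-2(<-[P:7](c3ccccc3)(c3ccccc3)CC[P:1]2(c2ccccc2)c2ccccc2)(<-[OH:6]C)<-[CH2:4]=[CH:2]1[C@@H]1[O:8]C(c2ccc(cc2)Br)=N[C@H]1S>>[RhH+:3]<-1([C@@H:2]([C@H]2[C@H](S)N=C([O:8]2)c2ccc(cc2)Br)[CH3:4])(<-[P:7](c2ccccc2)(c2ccccc2)CC[P:1]1(c1ccccc1)c1ccccc1)<-[OH:6]C`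

The source of both geometries and energies is a neural network potential named OrbMol v2.

Read the metal first. At the start Rh3 carries bis(diphenylphosphino)ethane and methanol, and the whole is a cation with one charge, computed without a counterion. The diphosphine closes a five-membered ring through P1, P7 and its two ethane carbons, each phosphorus carries two phenyl groups, and the methanol sits on the metal through its oxygen, with H6 on that oxygen. Rh3 also carries H3 and a second hydride, and that second hydride is still on the metal in the end drawing.

The step is a hydride shift from a cationic rhodium dihydride to the end carbon of a bound alkene.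

Which bonds change? C4-H3 forms while Rh3-H3 and Rh3-C4 turn into an agostic contact. In the end drawing C4 has become a methyl group and C2 sits on Rh3 as an alkyl carbon, while the thiol and the bromophenyl group stay as they were.

Three things stay open on paper. Does the alkene have to turn on the metal before H3 can reach C4? At the start the alkene is already lined up with the bond from Rh3 to H3. Does the new methyl group leave the metal altogether? It is not drawn, but at the end H3 and C4 are still held by Rh3, an agostic contact. Does the methanol reach across to the ring? At the top of the barrier H6···O8 is 1.8 Å; it is 1.8 Å in the starting form and 1.7 Å in the final form.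

Now take the shape at the three points, beginning with the atoms in the shift. Rh3-H3 goes from 1.58 Å through 1.62 Å at the top of the barrier to 1.83 Å, and Rh3-C4 moves from 2.28 Å through 2.24 Å at the top of the barrier to 2.31 Å. The saddle-point length of C4-H3 is left out, as the method fixes it less well, and in the final form C4-H3 stands at 1.19 Å. Next come the alkene carbons. C2-C4 passes from 1.37 Å through 1.42 Å at the top of the barrier to 1.50 Å, and Rh3-C2 is 2.16 Å at the top of the barrier and 2.08 Å in the final form. The chelate follows. Rh3-P7 goes from 2.39 Å in the starting form to 2.34 Å at the top of the barrier and to 2.25 Å in the final form, and in the starting form Rh3-P1 is 2.26 Å, at the top of the barrier 2.30 Å, in the final form 2.35 Å.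

Then the energies.

OrbMol v2 imitates ωB97M-V/def2-TZVPD; a small network trained at that level on like steps corrected its electronic energies.

The electronic energies hold no zero-point energy, while a hydrogen moves in this step.

Gas-phase electronic energy is meant, counted from the starting form.

The shift crosses a 2.7 kcal/mol barrier.

The barrier rests on one starting conformer.

The end lies 3.1 kcal/mol below the start, which leaves a return barrier of 5.8 kcal/mol. In one direction, forward or back, the barrier is near the error of the method. Keep two limits in mind when you use this step. Forms with the ligands rearranged were not computed.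

The other steps of the cycle were not calculated.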